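Which bonds change, and between which atoms, in the step `O=C[C@H]1[C@H](c2ccccc2)[C@@H:9]2[C:7](=O)[O:3][C@H:8]1[CH:5]=[CH:1]2>>O=[C:7]=[O:3].O=C[C@H]1[C@H](c2ccccc2)[CH:9]=[CH:1][CH:5]=[CH:8]1`, and what barrier does the calculation give for it?

As drawn, the bridgehead C9 carries a hydrogen, the carbonyl carbon C7 of the cyclic ester, the alkene carbon C1 and a ring carbon bearing a phenyl group; the bridgehead C8 carries a hydrogen, the ester oxygen O3, the alkene carbon C5 and a ring carbon bearing a formyl group. As drawn, from left to right, this step is a retro-Diels-Alder loss of carbon dioxide from the bicyclic adduct of a 2-pyrone and an alkene.

Three bridges of two atoms each join C9 and C8: the ester link of C7 and O3, the alkene link of C1 and C5, and the pair of carbons with the phenyl and formyl groups. Any two of these bridges close a six-membered ring with the bridgeheads. C1 and C5 carry one hydrogen each and no other group, and C7 carries its carbonyl oxygen.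

Two single bonds break, C9-C7 and C8-O3, and both belong to the ester bridge. O3-C7 rises to a double bond, and C7 now bears two doubly bonded oxygens as a separate molecule of carbon dioxide. In the carbon ring that stays, C9-C1 rises to a double bond, C5-C8 rises to a double bond, and C1-C5 drops to a single bond. The new feature of this ring is its diene unit, which runs from C9 through C1 and C5 to C8. The phenyl and formyl groups remain on their ring carbons, now the neighbours of C9 and C8.

B3LYP-D3(BJ)/def2-SVP, gas phase, for energies, geometries and harmonic frequencies alike; in this class one molecule passes through the saddle point, and both barriers count from the reactant at its lowest located minimum. Added here is the change in zero-point energy, the energy that a molecule's vibrations keep even at absolute zero. This reaction's barrier: 32.7 kcal/mol in electronic energy, 30.1 kcal/mol with zero-point energy; the correction is -2.6 kcal/mol. 59 reactions of the class are counted: their median correction is -2.7 kcal/mol, and four of five run from -2.8 kcal/mol to -2.5 kcal/mol. A margin of 0.2 kcal/mol around the electronic barrier less 2.7 kcal/mol took in at least four in five of these reactions: keep it for a further reaction. For this reaction the median correction gives 30.0 kcal/mol, the computed barrier 30.1 kcal/mol: a gap of 0.1 kcal/mol, inside the margin.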